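`[CH2:1]=[O+:8][O-:6].CC(C)(C)[CH:7]=[CH2:4]`

One group changes between these two reactions: the substituent on C7, tert-butyl in one member and 3-cyanophenyl in the other. Everything else stays as it is. The tert-butyl member is drawn as `[CH2:1]=[O+:8][O-:6].CC(C)(C)[CH:7]=[CH2:4]>>CC(C)(C)[C@@H:7]1[CH2:1][O:8][O:6][CH2:4]1`, and the 3-cyanophenyl member as `[CH2:1]=[O+:8][O-:6].N#Cc1cccc([CH:7]=[CH2:4])c1>>N#Cc1cccc([C@@H:7]2[CH2:1][O:8][O:6][CH2:4]2)c1`. Read the drawings before asking anything. The three-atom partner `[CH2:1]=[O+:8][O-:6]` offers C1 at one end and O6 at the other, and each alkene offers C7 and C4. C1-C7 forms and O6-C4 forms, closing a ring, while C1-O8 drops to a single bond and C7-C4 drops to a single bond. The changed group sits directly on C7, an atom that gains a bond; C4, which gains the other new bond, is one atom away from the group's point of attachment.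

What has to be known? Three things: how the barrier answers the swap, what each new bond looks like at the transition state, and where the step ends. Does the group on C7 touch only the bond at C7, or the bond at C4 as well?

A barrier needs a stated basis: what follows is electronic energy at ωB97M-V/def2-TZVP on geometries from B3LYP-D3(BJ)/def2-SVP in the gas phase wherever nothing else is named, with each barrier counted from the separated molecules. In the calculation, from the tert-butyl member to the 3-cyanophenyl member the barrier in electronic energy above the separated molecules at ωB97M-V/def2-TZVP//B3LYP-D3(BJ)/def2-SVP in the gas phase goes down by 3.6 kcal/mol, from -0.2 kcal/mol to -3.8 kcal/mol. A second pair of numbers sits beside these: the barrier in electronic energy above the separated molecules at B3LYP-D3(BJ)/def2-SVP in the gas phase for the tert-butyl member, -3.7 kcal/mol, is higher than that for the 3-cyanophenyl member, -6.9 kcal/mol.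

Now the structures at the saddle point. For those, one more convention is needed: the bond orders are of Wiberg's kind, in the IAO basis and the charges are IAO charges, at B3LYP-D3(BJ)/def2-SVP. What has become of C1-C7, the bond on the changed atom? C1-C7 at the transition state of the 3-cyanophenyl member, 2.53 Å, is longer than that bond at the transition state of the tert-butyl member, 2.45 Å. Is the other new bond, O6-C4, untouched by a group sitting one atom away from C4? In the optimised structures, O6-C4 at the transition state of the tert-butyl member, 2.38 Å, is longer than that bond at the transition state of the 3-cyanophenyl member, 2.28 Å. Two lengths leave open how evenly each member makes its bonds, and that has to be checked member by member. C1-C7 and O6-C4 are about equally far along at the transition state of the tert-butyl member, and at the transition state of the 3-cyanophenyl member, O6-C4 and C1-C7 are about equally far along. How far along the path does each saddle point lie? The transition state is early in both members.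

A sceptic also asks about charge on the reacting atoms. Take the atom next to the changed one: the charge on C4 at the transition state of the 3-cyanophenyl member, -0.19 e, is more positive than that at the transition state of the tert-butyl member, -0.22 e. For the remaining atoms, the two members are about the same in the charge on C1, the charge on O6 and the charge on C7, all at the transition state.

Where does each step end, once the ring is closed? The reaction energy in electronic energy between the separate, relaxed molecules of the two sides at ωB97M-V/def2-TZVP//B3LYP-D3(BJ)/def2-SVP in the gas phase for the 3-cyanophenyl member, -68.9 kcal/mol, is higher than that for the tert-butyl member, -70.0 kcal/mol.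

And the bond lengths at the transition state, set beside the barriers?

In this pair the lower barrier in electronic energy above the separated molecules at ωB97M-V/def2-TZVP//B3LYP-D3(BJ)/def2-SVP in the gas phase goes with the shorter O6-C4 distance at the transition state.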